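`N#CCS(=O)(=O)[N:6]=[S@@:1](c1ccccc1)[CH2:5][CH:7]=[CH2:4]`

One bond has to be made and one has to be broken: C4-N6 forms and C5-S1 breaks. As drawn, the reaction is `N#CCS(=O)(=O)[N:6]=[S@@:1](c1ccccc1)[CH2:5][CH:7]=[CH2:4]>>N#CCS(=O)(=O)[N:6]([CH2:4][CH:7]=[CH2:5])[S:1]c1ccccc1`. The step drawn here, read from left to right, is a [2,3] rearrangement of an allyl sulfilimine to an N-allyl sulfenamide.

On the left, three groups stand on S1: the phenyl ring, N6 and the allyl chain, which is attached through C5. That chain runs from C5 over C7 to the terminal carbon C4, and the double bond of the chain lies between C7 and C4. N6 carries the sulfonyl group, and the sulfonyl sulfur carries a methylene group with the cyano group on it. On the right, N6 holds three groups: S1, the sulfonyl group and the chain, now attached through C4. S1 keeps the phenyl ring and N6. In the chain, C7-C5 rises to a double bond and C4-C7 drops to a single bond; outside it, S1-N6 drops to a single bond. The atoms that take part are S1, N6, C4, C7 and C5; the phenyl ring and the sulfonyl group stay as they are on both sides.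

Now the path. Here the level is B3LYP-D3(BJ)/def2-SVP in the gas phase, energies are told in electronic energy and a barrier is measured from the minimum at the reactant end of the path, save where something else is named. The bond orders are of Wiberg's kind, in the IAO basis and the charges are IAO charges.

The atoms to look at are C4 and N6, then C5 and S1. 25% into the stretch of the path in which the bonds change, the electronic energy at B3LYP-D3(BJ)/def2-SVP in the gas phase stands at 7.6 kcal/mol above the minimum at the reactant end of the path; C4-N6 is 2.53 Å long (bond order 0.13), C5-S1 is 2.19 Å long (0.56).

Where does the transition state lie? The transition state is reached at 44% of the stretch of the path in which the bonds change. Judged by how far the bond changes have come at the transition state, 41% on average (under 40% early, over 60% late), the transition state is central; the per cent of the stretch says where it lies on the way, which is another measure.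

How high is the transition state? The climb comes out at a barrier of 9.4 kcal/mol above the minimum at the reactant end of the path, in electronic energy at B3LYP-D3(BJ)/def2-SVP in the gas phase. Beside it stands a barrier of 19.0 kcal/mol above the minimum at the reactant end of the path, in electronic energy at ωB97M-V/def2-TZVP//B3LYP-D3(BJ)/def2-SVP in the gas phase.

Do C4-N6 and C5-S1 change together or one after the other? Along the path C5-S1 changes before C4-N6. Along the path the bonds change in one stage.

Which of the two has come further at the transition state? At the transition state, C5-S1 is further along than C4-N6.

At what point of the stretch is each bond midway through its change? C5-S1 has made half of its change by 40% of the stretch of the path in which the bonds change, and C4-N6 has made half of its change by 64% of that stretch.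

What do C4-N6 and C5-S1 look like beyond the transition state? 97% into the stretch of the path in which the bonds change, the electronic energy at B3LYP-D3(BJ)/def2-SVP in the gas phase stands at 6.0 kcal/mol below the minimum at the reactant end of the path; C4-N6 is 1.57 Å long (bond order 0.88), C5-S1 is 2.82 Å long (0.04).

The path goes on beyond the point at 97% of that stretch: the energy there is still 14.3 kcal/mol above the minimum at the product end of the path. The calculation finds a -20.3 kcal/mol reaction energy between the minima at the two ends of the path, in electronic energy at B3LYP-D3(BJ)/def2-SVP in the gas phase. The def2-SVP basis is too small for the bonds of oxidised sulfur. On the same geometries the more reliable ωB97M-V/def2-TZVP gives this step a reaction energy of -11.5 kcal/mol.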